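`CC[N+:2]([B-:7](F)(F)[CH2:4][CH:5]=[CH2:3])=[C:6](C)C`

Exam question: for the step below, how far does the barrier differ from level to level when the structures stay as optimised at one level?

The ring of atoms in which the bonds change runs through N2, B7, C4, C5, C3 and C6, a ring of six reacting atoms at the saddle point, in the shape of a chair, in the reaction `CC[N+:2]([B-:7](F)(F)[CH2:4][CH:5]=[CH2:3])=[C:6](C)C>>CC[N:2]([B:7](F)F)[C:6](C)(C)[CH2:3][CH:5]=[CH2:4]`.

As drawn, from left to right, this step is a transfer of the allyl group from boron to the imine carbon within the adduct of an allylborane with an imine, over a ring of six, giving an aminoborane.

Read from the structures, boron carries two fluorines, N2 carries an ethyl group, and C6 carries two methyl groups. In the reactant N2 has a formal plus charge and B7 a formal minus charge; in the product neither atom has a formal charge. The new bond C3-C6 forms and C4-B7 breaks. C3-C5 drops to a single bond, C5-C4 rises to a double bond, and N2-C6 drops to a single bond. The allyl group is therefore attached through a different end in the product.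

The saddle point and the minima on both sides were optimised at B3LYP-D3(BJ)/def2-SVP, and every other level is a single point on those structures. What does each of the other levels do to the barrier, and how high is the barrier at each?

The level is B3LYP-D3(BJ)/def2-SVP in the gas phase, the energies are given in electronic energy and a barrier is counted from the reactant at its lowest located minimum, unless something else is named.

The opening shift concerns the dispersion term alone: at B3LYP-D3(BJ)/def2-SVP, in electronic energy, the D3(BJ) dispersion term lowers the barrier, counted from the reactant at its lowest located minimum, by 2.8 kcal/mol. Second, in electronic energy in the gas phase, the change from B3LYP-D3(BJ)/def2-SVP to B3LYP/6-31G(d)//B3LYP-D3(BJ)/def2-SVP raises the barrier, counted from the reactant at its lowest located minimum, by 2.4 kcal/mol. Third, in electronic energy in the gas phase, the change from B3LYP-D3(BJ)/def2-SVP to M06-2X/6-31G(d)//B3LYP-D3(BJ)/def2-SVP moves the barrier, counted from the reactant at its lowest located minimum, by 0.8 kcal/mol: the two values count as about the same. Fourth, in electronic energy in the gas phase, the change from B3LYP-D3(BJ)/def2-SVP to ωB97X-D/def2-SVP//B3LYP-D3(BJ)/def2-SVP raises the barrier, counted from the reactant at its lowest located minimum, by 2.3 kcal/mol. Fifth, in electronic energy in the gas phase, the change from B3LYP-D3(BJ)/def2-SVP to ωB97X-D/6-311+G(d,p)//B3LYP-D3(BJ)/def2-SVP raises the barrier, counted from the reactant at its lowest located minimum, by 4.4 kcal/mol.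

Now the barriers themselves, in the same order. For the structures above, the calculation gives a 13.0 kcal/mol barrier above the reactant at its lowest located minimum, in electronic energy at B3LYP-D3(BJ)/def2-SVP in the gas phase. Next stands a 15.8 kcal/mol barrier above the reactant at its lowest located minimum, in electronic energy at B3LYP/def2-SVP//B3LYP-D3(BJ)/def2-SVP in the gas phase. The saddle point then carries a 15.4 kcal/mol barrier above the reactant at its lowest located minimum, in electronic energy at B3LYP/6-31G(d)//B3LYP-D3(BJ)/def2-SVP in the gas phase. A further single point yields a 13.8 kcal/mol barrier above the reactant at its lowest located minimum, in electronic energy at M06-2X/6-31G(d)//B3LYP-D3(BJ)/def2-SVP in the gas phase. Another one yields a 15.3 kcal/mol barrier above the reactant at its lowest located minimum, in electronic energy at ωB97X-D/def2-SVP//B3LYP-D3(BJ)/def2-SVP in the gas phase. The last of the single points yields a 17.4 kcal/mol barrier above the reactant at its lowest located minimum, in electronic energy at ωB97X-D/6-311+G(d,p)//B3LYP-D3(BJ)/def2-SVP in the gas phase.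

What remains is the energy of the whole step, from the reactant to the product `C=CCC(C)(C)N(CC)B(F)F`, in the same order of levels. The step comes with a -12.7 kcal/mol reaction energy between the reactant and the product, each at its lowest located minimum, in electronic energy at B3LYP-D3(BJ)/def2-SVP in the gas phase, and next with a -11.9 kcal/mol reaction energy between the reactant and the product, each at its lowest located minimum, in electronic energy at B3LYP/def2-SVP//B3LYP-D3(BJ)/def2-SVP in the gas phase. The single points continue with a -12.6 kcal/mol reaction energy between the reactant and the product, each at its lowest located minimum, in electronic energy at B3LYP/6-31G(d)//B3LYP-D3(BJ)/def2-SVP in the gas phase, and with a -15.3 kcal/mol reaction energy between the reactant and the product, each at its lowest located minimum, in electronic energy at M06-2X/6-31G(d)//B3LYP-D3(BJ)/def2-SVP in the gas phase. The remaining two are a -14.6 kcal/mol reaction energy between the reactant and the product, each at its lowest located minimum, in electronic energy at ωB97X-D/def2-SVP//B3LYP-D3(BJ)/def2-SVP in the gas phase and a -13.0 kcal/mol reaction energy between the reactant and the product, each at its lowest located minimum, in electronic energy at ωB97X-D/6-311+G(d,p)//B3LYP-D3(BJ)/def2-SVP in the gas phase.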